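In `C[Se@@:7](=[O:1])[CH2:5][CH2:8]C=O` the selenium atom Se7 carries a methyl group, the oxygen O1 and the methylene carbon C5. Bound to C5 is C8, which bears H8 and a formyl group. Drawn as a whole, the step is `C[Se@@:7](=[O:1])[CH2:5][CH2:8]C=O>>C[Se:7][OH:1].O=C[CH:8]=[CH2:5]`. The step drawn here, read from left to right, is a selenoxide syn elimination. The bond H8-O1 forms, H8-C8 breaks and C5-Se7 breaks. In the same step C8-C5 rises to a double bond and Se7-O1 drops to a single bond, and the two products are `C[Se]O` and `C=CC=O`.

The forecaster reasoned that the formyl group on C8 would acidify H8. It reasoned that the same group should stabilise the negative charge building on C8 in the transition state. The forecaster expected conjugation between the forming double bond and the carbonyl to help in both the transition state and the product. It judged that having the formyl carbonyl turned s-cis to the forming C8-C5 double bond in the transition state would cost a little. The forecaster concluded that the barrier should stay below that of an unactivated elimination. For the energy of the whole step, the forecaster assumed that the bond from selenium to oxygen would be weak. It reasoned that giving up a bond to carbon and a bond to hydrogen for a bond between oxygen and hydrogen and a conjugated double bond would make the step exothermic.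

Energies are given in electronic energy at ωB97M-V/def2-TZVP//B3LYP-D3(BJ)/def2-SVP in the gas phase, unless something else is named, and a barrier is counted from the minimum at the reactant end of the path. The saddle point stands at a barrier of 14.2 kcal/mol in electronic energy above the minimum at the reactant end of the path at ωB97M-V/def2-TZVP//B3LYP-D3(BJ)/def2-SVP in the gas phase. The blind forecast of 17.0 kcal/mol for the barrier in electronic energy above the minimum at the reactant end of the path at ωB97M-V/def2-TZVP//B3LYP-D3(BJ)/def2-SVP in the gas phase lies 2.8 kcal/mol over the calculated value.

The number depends on the level applied to these fixed structures, and with the saddle point and the minima on both sides kept as optimised at B3LYP-D3(BJ)/def2-SVP, the barrier in electronic energy above the minimum at the reactant end of the path in the gas phase comes to 9.1 kcal/mol at B3LYP-D3(BJ)/def2-SVP, 11.6 kcal/mol at B3LYP-D3(BJ)/def2-TZVP, 11.0 kcal/mol at PBE0-D3(BJ)/def2-TZVP, 12.1 kcal/mol at ωB97X-D/def2-SVP and 14.2 kcal/mol at ωB97M-V/def2-TZVP. Taken one at a time, in electronic energy in the gas phase, the change from B3LYP-D3(BJ)/def2-SVP to B3LYP-D3(BJ)/def2-TZVP//B3LYP-D3(BJ)/def2-SVP raises the barrier, counted from the minimum at the reactant end of the path, by 2.5 kcal/mol. Likewise, in electronic energy in the gas phase, the change from B3LYP-D3(BJ)/def2-SVP to PBE0-D3(BJ)/def2-TZVP//B3LYP-D3(BJ)/def2-SVP raises the barrier, counted from the minimum at the reactant end of the path, by 1.9 kcal/mol. For the third comparison, in electronic energy in the gas phase, the change from B3LYP-D3(BJ)/def2-SVP to ωB97X-D/def2-SVP//B3LYP-D3(BJ)/def2-SVP raises the barrier, counted from the minimum at the reactant end of the path, by 3.0 kcal/mol.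

Continuum models of the surrounding medium come last. Going from the gas phase to a conductor-like polarizable continuum model of acetonitrile at B3LYP-D3(BJ)/def2-SVP, in electronic energy, raises the barrier, counted from the minimum at the reactant end of the path, by 1.5 kcal/mol, while going from the gas phase to the SMD (solvation model based on density) continuum model of acetonitrile at B3LYP-D3(BJ)/def2-SVP, in electronic energy, moves the barrier, counted from the minimum at the reactant end of the path, by 0.8 kcal/mol, which counts as about the same. Going from the gas phase to a conductor-like polarizable continuum model of toluene at B3LYP-D3(BJ)/def2-SVP, in electronic energy, moves the barrier, counted from the minimum at the reactant end of the path, by 0.8 kcal/mol, which counts as about the same, while going from the gas phase to the SMD (solvation model based on density) continuum model of toluene at B3LYP-D3(BJ)/def2-SVP, in electronic energy, moves the barrier, counted from the minimum at the reactant end of the path, by 0.4 kcal/mol, which counts as about the same.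

What remains is where the step leads. The step shows a -4.3 kcal/mol reaction energy in electronic energy between the minima at the two ends of the path at B3LYP-D3(BJ)/def2-SVP in the gas phase. The calculation assigns it a -0.4 kcal/mol reaction energy in electronic energy between the minima at the two ends of the path at ωB97M-V/def2-TZVP//B3LYP-D3(BJ)/def2-SVP in the gas phase. The blind forecast of -8.0 kcal/mol for the reaction energy in electronic energy between the minima at the two ends of the path at ωB97M-V/def2-TZVP//B3LYP-D3(BJ)/def2-SVP in the gas phase lies 7.6 kcal/mol under the calculated value.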